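`COc1ccc([C:7]2=[CH:9][S:6][C@@H:8]2C)cc1>>COc1ccc(/[C:7]([CH:9]=[S:6])=[CH:8]\C)cc1`

`C[Si](C)(C)O[C:7]1=[CH:9][S:6][C@H:8]1C>>C[Si](C)(C)O/[C:7](=[CH:8]\C)[CH:9]=[S:6]`

One class holds both reactions shown: taken from left to right as drawn, either one is a four-electron ring opening of a 2H-thiete.

The single change between the two reactions is the group on C7: a 4-methoxyphenyl ring in the 4-methoxyphenyl member, and a trimethylsiloxy group, attached through its oxygen, in the trimethylsiloxy member. On the left-hand side of each reaction stands a four-membered ring closed by S6, C9, C7 and C8, in which C7 and C9 share the double bond and C8 bears a methyl group. On the right-hand side stands an open-chain thioaldehyde with the atom sequence S6, C9, C7, C8, the sulfur at one end and the methyl-bearing carbon C8 at the other. The S6-C8 bond is gone from the right-hand side, and no pair of atoms is bonded there that is unbonded on the left. S6-C9 rises to a double bond, C7-C8 rises to a double bond, and C9-C7 drops to a single bond. On both sides the group stands directly on C7, an atom whose bonds change. On the left-hand side C7 lies next to C8, one end of the bond that breaks. On the right-hand side C7 carries the double bond to C8 and the single bond to C9.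

Gas phase and electronic energy are common to the four reaction energies; lower means further towards the negative; at 1.0 kcal/mol or less apart, two reaction energies are too close to call; structures are not part of the comparison: reactants and products are those optimised at B3LYP-D3(BJ)/def2-SVP for both levels; either member's reaction energy is a difference between the reactant and the product, each at its lowest located minimum: right-hand side less left-hand side. For the reaction energy at M06-2X/def2-TZVP the calculation returns -0.6 kcal/mol for the 4-methoxyphenyl member and -2.5 kcal/mol for the trimethylsiloxy member; the difference comes to 1.9 kcal/mol, and the lower value belongs to the trimethylsiloxy member. The reaction energies at ωB97M-V/def2-TZVP are -0.1 kcal/mol (the 4-methoxyphenyl member) and -1.3 kcal/mol (the trimethylsiloxy member): a difference of 1.2 kcal/mol, and the trimethylsiloxy member lies lower. The difference, the trimethylsiloxy member's reaction energy less the 4-methoxyphenyl member's, is itself a reaction energy: that of a formal exchange, the trimethylsiloxy member's reaction run forwards and the 4-methoxyphenyl member's run backwards. Between M06-2X/def2-TZVP and ωB97M-V/def2-TZVP the shifts in reaction energy are +0.5 kcal/mol for the 4-methoxyphenyl member, +1.2 kcal/mol for the trimethylsiloxy member; the difference between the two changes by 0.7 kcal/mol, from -1.9 kcal/mol to -1.2 kcal/mol. The count for this class covers 120 pairs built from 97 reactions: this change of level shifts a reaction energy by 1.4 kcal/mol and the difference within a pair by 0.4 kcal/mol, median sizes; in eight pairs out of ten the difference changes by at most 0.7 kcal/mol; a lower member can be named at M06-2X/def2-TZVP in 87 pairs: at ωB97M-V/def2-TZVP the same member is lower in 84, the other in none, and the call is too close in 3; this pair is one of the pairs counted for the class. For one more pair from the class, the difference at ωB97M-V/def2-TZVP can be put equal to the one at M06-2X/def2-TZVP, a rule that is off by 0.7 kcal/mol or less eight times out of ten; the ranking is kept in 84 of 87 ranked pairs; single reaction energies are shifted at least twice as much, 1.4 kcal/mol against 0.4 kcal/mol in the median; the counts compare one setting with the other and give no verdict on either level. Held against that rule, this pair's difference changes by 0.7 kcal/mol, within the rule's 0.7 kcal/mol; the ranking is the same both times: the trimethylsiloxy member lies lower at M06-2X/def2-TZVP and at ωB97M-V/def2-TZVP.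

How often such an estimate holds was counted on some computed cases of the class; for further cases it may hold less often.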